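Where between its two carbons does the moving hydrogen stand at the transition state? The step as drawn: `C/[C:8]([CH3:3])=[CH:1]/[CH-:6][N+:2]#[C:9]c1ccccc1>>C[C:8](=[CH2:3])/[CH:1]=[CH:6]\[N:2]=[CH:9]\c1ccccc1`. As drawn, from left to right, this step is a [1,6] shift of hydrogen from a methyl group, cis to the dipole on the far carbon of the vinyl group, to the nitrile carbon of a C-vinyl nitrile ylide, giving a 2-azatriene.

Reading the labels, H3 starts on C3, a methyl carbon attached to C8, and ends on C9, the carbon that carries the phenyl ring. C8 also keeps its other methyl group. In the reactant, C6 holds the formal negative charge and N2 the formal positive one. H3-C3 breaks and H3-C9 forms. The chain between those two carbons gets redrawn in the same step: C3-C8 rises to a double bond, C1-C6 rises to a double bond, C8-C1 drops to a single bond, and N2-C9 drops from a triple to a double bond. Open questions for me: how long are the two bonds to H3 at the top of the path, which of them has come further, what is the chain doing by then, and does H3 take charge across with it?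

Lengths come up front, and the two ends of the path give the scale: H3-C3 measuring 1.11 Å at the reactant end of the path, and H3-C9 measuring 1.10 Å at the product end of the path. The optimised structure at the top has H3-C9 at 1.43 Å and H3-C3 at 1.30 Å at the transition state.

Now for how far each bond has changed. Charges are IAO charges and bond orders are Wiberg bond orders in the IAO basis, at B3LYP-D3(BJ)/def2-SVP. H3-C9 has made 42% of its change in bond order at the transition state, and H3-C3 has made 43% of its change in bond order. At the transition state, H3-C3 and H3-C9 are about equally far along. The transition state is central, and along the path the bonds change in one stage.

What about the chain? The calculation has C3-C8 with a bond order of 1.24 at the transition state, C8-C1 with a bond order of 1.52 and C1-C6 with a bond order of 1.30. The link from C6 to N2 is drawn single on both sides, so it needs its own look. Computed, that link comes out as C6-N2 with a bond order of 1.43.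

Does the hydrogen carry charge across? The atom itself shows H3 with a charge of 0.14 e at the reactant end of the path and then H3 with a charge of 0.13 e at the transition state. The receiving carbon has C9 with a charge of -0.07 e at the reactant end of the path and then C9 with a charge of 0.01 e at the transition state.

Which bond carries the motion over the top? This structure has a single imaginary frequency of 1099i cm-1. Of the stretching of the two forming and breaking bonds in the imaginary mode, H3-C9 makes up 53%.

Now the heights, which I kept for the end on purpose. Unless the sentence names something else, read every energy as electronic energy at ωB97X-D/def2-TZVP on geometries from B3LYP-D3(BJ)/def2-SVP in the gas phase and every barrier as measured from the reactant at its lowest located minimum. How high is the climb? This step faces a barrier that comes to 14.9 kcal/mol in electronic energy above the reactant at its lowest located minimum at ωB97X-D/def2-TZVP//B3LYP-D3(BJ)/def2-SVP in the gas phase. And where does the step end? Its end point lies at a reaction energy of -25.9 kcal/mol in electronic energy between the reactant and the product, each at its lowest located minimum at ωB97X-D/def2-TZVP//B3LYP-D3(BJ)/def2-SVP in the gas phase.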